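The structure to read is `c1c([N+]([O-])=O)c2c(cc1C(F)(F)F)c(=O)nc(N[N:3]1[CH2:2][CH2:7][N:1]([CH2:4][CH2:5]1)[CH2:6]C1CCCCC1)s2`. Begin at the benzene ring, which bears a trifluoromethyl group and, beside the carbon joined to sulfur, a nitro group. Fused to it is a ring holding sulfur, a ring nitrogen and a carbonyl group, and the carbon between sulfur and that ring nitrogen carries an amino link. The nitrogen of that link is bonded to N3, and N3 belongs to the saturated ring C2-C7-N1-C4-C5-N3. Across this ring from N3 stands N1, which carries C6, and C6 carries a cyclohexyl ring. The moving part is the ring itself, those very atoms, and the walk ends there. What happens here is a piperazine ring leaving its chair. The exam task is to state what this departure costs and where it ends. A neural network potential named OrbMol v2 supplied both energies and geometries.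

The forecaster read the ring as a piperazine with both substituents sitting equatorial, which made the chair an unstrained and clean reference. Leaving it, the forecaster reasoned, meant crossing a half-chair-like region where torsions around C2-C7 and C4-C5 approached eclipsing. Nitrogen centres carried fewer hydrogens than carbon and adjusted their pyramids easily, so the cost was judged a little below that of cyclohexane. The end form was taken to be a twist-boat, since a true boat pushed the groups on N1 and N3 toward flagpole contact, while the twist let both splay outward. The cyclohexylmethyl arm was thought to rotate passively, and rotation about the bond between N3 and the amino nitrogen was counted a minor effect. The heteroaromatic unit was treated as a remote spectator, though the forecaster allowed that its linking hydrogen might touch the lone pair of N1 in the folded ring and trim the end energy a little. On these grounds a barrier and an end energy were put down.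

In the chair, C6 on N1 is equatorial. From the chair the ring goes over to a boat-like form. The zero is the starting form, with gas-phase electronic energy. The path between them passes through a saddle point 8.2 kcal/mol above the start. The path began from a single initial conformer. For the barrier the forecast stood at 10.5 kcal/mol, 2.3 kcal/mol too high. The step ends 3.3 kcal/mol above its start, which leaves 4.9 kcal/mol for the reverse step. The forecast of 6.0 kcal/mol for the end minus the start ended up 2.7 kcal/mol too high.

Turn now to the geometry of the ring. The ring's puckering amplitude reads 0.53 Å at the saddle, against 0.53 Å in the chair and 0.68 Å in the boat-like form. The angle sum at N1 goes from about 335° in the chair to 352° at the saddle and to about 340° in the boat-like form. The sum of the three bond angles at N3 reads 341° in the transition state, against about 350° in the chair and about 345° in the boat-like form. The potential was built to copy ωB97M-V with def2-TZVPD. These readings complete the answer for the step from the chair to the boat-like form. The step ends before the opposite chair, which was not computed.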